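The forecaster in this case could see the structures and which bonds change, and it could see no number from the calculation. The step as drawn is `c1[c:4](N2C(=O)CN(c3cc(C(F)(F)F)ccc3C)C[C@H]2C(=O)NC2CCCC2)[cH:7][c:9](cc1)SC.[CH3:6]>>c1(c(ccc(c1)C(F)(F)F)C)N1CC(=O)N([C:4]2=CC=C[C:9](SC)[C@H:7]2[CH3:6])[C@@H](C1)C(=O)NC1CCCC1`. What happens here is an addition of a small carbon radical to a carbon of a six-membered aromatic ring. One bond forms, C7-C6, joining the methyl carbon C6 to the ring carbon C7. C7 carries a hydrogen and stands between C9 and C4. C9 bears the methylthio group, and C4 bears the nitrogen of a six-membered lactam. In the drawn product C7 carries both the hydrogen and the new methyl group, and the radical centre is drawn on C9.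

The forecaster reasoned that the ring would give up its aromatic character and that the new bond would repay that cost only in part. It expected an early transition state for that reason, a mistaken inference, since by Hammond's postulate an uphill step points to a late one. Attack at C7 should place the unpaired spin on C9, C4 and the carbon para to C7, so both substituents would stand on spin-bearing carbons. The forecaster argued that sulfur should stabilise such a radical well and that the amide nitrogen should do so a little. The forecaster assumed that the flanking groups would take part of that gain back. The forecaster weighed this against what an unactivated arene would need, and it concluded that the barrier here should lie somewhat below that figure. The forecaster expected C7-C6 at the saddle point to have the length of an early radical addition.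

Now the calculation. Energies are gas-phase electronic energy, counted from the isolated molecules. The source of both energies and geometries is the neural network potential OrbMol v2.

The ring bonds on either side of C7 come first, with C9-C7 of length 1.39 Å at the reactant end and C4-C7 at 1.39 Å at the path's start. Next comes the same pair with C9-C7 of length 1.41 Å at the saddle and C4-C7 at 1.41 Å at the saddle. The new bond enters the picture with a C7-C6 distance of 2.19 Å at the saddle. The guess of 2.29 Å for C7-C6 lay 0.10 Å too long. The product geometry has a C7-C6 distance of 1.54 Å at the product end of the path, beside a C9-C7 distance of 1.51 Å at the path's end and C4-C7 at 1.51 Å at the product end of the path.

On the energy side, this step has a -20.3 kcal/mol reaction energy between the isolated, relaxed molecules of both sides. At this level the step is downhill, so the guess that the new bond would only partly repay the lost aromaticity did not hold. The climb comes out as a 6.0 kcal/mol barrier. The blind guess of 7.0 kcal/mol for the barrier lay 1.0 kcal/mol too high. The path was traced from one starting conformer. The potential approximates ωB97M-V/def2-TZVPD. The energy of the separated reactants was raised by four tenths of a kcal/mol, to agree with DFT on similar steps.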